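What does the step `C=[C:3]([C:2](C)=[O:1])[CH:7](C)C.[OH2:8]>>C=[C:3]([OH:8])[C:2](C)([OH:1])[CH:7](C)C` do to its bonds, and what barrier does it carry? C2 is the carbonyl carbon of a ketone and bears a methyl group beside its double bond to O1. C3, next to it, bears a methylene end by a double bond. C7, the branching carbon of an isopropyl group, is attached to C3 and bears two methyl groups and one hydrogen. The partner is one water molecule, in which O8 bears H8 and a second hydrogen. A carbon-carbon bond forms, a carbon-oxygen bond forms, a hydrogen-oxygen bond forms, a carbon-carbon bond breaks, a hydrogen-oxygen bond breaks and a carbon-oxygen double bond becomes a single bond: this pattern the step shares with the other members of its class, steps that start from two molecules, all from a public data set, all recomputed at one level. Of a structure only the changing bonds, and which of them have an atom in common, decide on membership; 10 non-hydrogen atoms is the largest member's size.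

On the ketone, C7 changes its neighbour: C7-C3 breaks and C2-C7 forms. The water molecule is divided across the carbon skeleton and the carbonyl oxygen: O8-H8 breaks, C3-O8 forms, and O1-H8 forms. C2-O1 drops to a single bond. At the saddle point the reacting atoms C2, C7, C3, O8, H8 and O1 form a ring of six atoms. The two molecules end as one, `C=[C:3]([OH:8])[C:2](C)([OH:1])[CH:7](C)C`. Its carbon C2 is now an alcohol carbon and bears the hydroxyl oxygen O1, the methyl group, the isopropyl group and C3. Its carbon C3 now bears the hydroxyl oxygen O8 and the methylene end, as an enol.

In this class two molecules meet at the saddle point; its barriers here are measured from the separated molecules, at B3LYP-D3(BJ)/def2-SVP, on that level's own geometries and harmonic frequencies, each gas ideal at 1 atm, 298.15 K. To the electronic barrier are added the changes in zero-point energy and thermal enthalpy and the entropy term, which is minus the temperature times the change in entropy. The electronic barrier of this step, 75.7 kcal/mol, becomes 85.4 kcal/mol in free energy: the correction amounts to +9.7 kcal/mol. +11.2 kcal/mol is the entropy term by itself: where two molecules moved and turned freely, one unit does so at the saddle point, and the rest has become vibration. In the 33 steps counted for this class the median correction is +10.9 kcal/mol, four in five from +9.7 kcal/mol to +11.7 kcal/mol; this step's correction lies at the lower end of that range. With 10.9 kcal/mol added, the electronic barrier met the barrier in free energy within 1.2 kcal/mol in at least four of five counted steps; the same serves for a further step of the class. Here: 86.6 kcal/mol by the sum, 85.4 kcal/mol by the calculation: 1.2 kcal/mol apart, inside the margin.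

How often such an estimate holds was counted on some computed cases of the class; for further cases it may hold less often.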